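The case is the addition of `[CH:7]#[C:9]Br` to `[CH2-:6]/[N+:3](C)=[CH:1]/C#N`, which gives `C[N:3]1[CH2:6][CH:7]=[C:9](Br)[C@@H:1]1C#N`. Read as drawn, the first reactant has a positively charged nitrogen, N3, carrying a methyl group and standing between two carbon ends. C6 is a methylene end with the formal negative charge, and C1 bears one hydrogen and a cyano group. In the alkyne, C9 carries the bromine and C7 a hydrogen. The product is a five-membered ring. In it C1-C9 and C6-C7 are new bonds, so the cyano-bearing carbon is joined to the bromine-bearing one. C9-C7 drops to a double bond, drawn triple in the alkyne, and N3-C1 drops from a double to a single bond.

How high is the saddle point of this step, and how does the answer depend on the kind of energy and on the starting point of the count? For what comes next, the level is ωB97M-V/def2-TZVP//B3LYP-D3(BJ)/def2-SVP in the gas phase and the energies are given in electronic energy, unless something else is named; a barrier is counted from the separated molecules. On that convention the calculation finds a barrier of 2.1 kcal/mol in electronic energy above the separated molecules at ωB97M-V/def2-TZVP//B3LYP-D3(BJ)/def2-SVP in the gas phase.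

The kind of energy is taken up next. With the vibrational ground level included, the same saddle point shows a barrier of 3.0 kcal/mol in electronic energy with zero-point energy above the separated molecules at ωB97M-V/def2-TZVP//B3LYP-D3(BJ)/def2-SVP in the gas phase. The thermal step beyond that leads to a barrier of 2.5 kcal/mol in enthalpy above the separated molecules at ωB97M-V/def2-TZVP//B3LYP-D3(BJ)/def2-SVP in the gas phase. What does the free energy say? Computed for the same structures is a barrier of 13.7 kcal/mol in free energy (harmonic, 1 atm) above the separated molecules at ωB97M-V/def2-TZVP//B3LYP-D3(BJ)/def2-SVP in the gas phase. At the level of the geometries, going from electronic energy to free energy (harmonic, 1 atm) at B3LYP-D3(BJ)/def2-SVP in the gas phase raises the barrier, counted from the separated molecules, by 11.6 kcal/mol.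

In the treatment of low modes after Grimme, the entropy of each vibration is placed between that of a harmonic oscillator and that of a free rotor, closer to the rotor the softer the vibration, while zero-point energy and enthalpy remain harmonic. With this treatment the result is a barrier of 14.2 kcal/mol in free energy (low modes after Grimme, 1 atm) above the separated molecules at ωB97M-V/def2-TZVP//B3LYP-D3(BJ)/def2-SVP in the gas phase. A change of standard state then yields a barrier of 12.3 kcal/mol in free energy (low modes after Grimme, 1 M) above the separated molecules at ωB97M-V/def2-TZVP//B3LYP-D3(BJ)/def2-SVP in the gas phase.

The remaining matter is the zero. The two partners form a complex ahead of the saddle point, and this complex is a starting point of its own. From there the optimised structures give a barrier of 6.1 kcal/mol in electronic energy above the complex of the two partners at ωB97M-V/def2-TZVP//B3LYP-D3(BJ)/def2-SVP in the gas phase. The free-energy counterpart is a barrier of 9.3 kcal/mol in free energy (harmonic, 1 atm) above the complex of the two partners at ωB97M-V/def2-TZVP//B3LYP-D3(BJ)/def2-SVP in the gas phase. As to the distance between the two zeros, counted from the complex of the two partners the barrier in electronic energy at B3LYP-D3(BJ)/def2-SVP in the gas phase is 5.1 kcal/mol higher than counted from the separated molecules. One caution: in a basis of this size each partner borrows the other's basis functions once the two are close, which lowers the complex and the transition state by a few kcal/mol against the separated molecules (basis-set superposition).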